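`C/[CH:4]=[CH:3]/[CH2:2][CH2:5]/[CH:8]=[CH:1]/c1ccc(O)cc1`

Notes on one step, so I can rebuild it later from the drawing alone.

Start with the ends of the chain. C4 carries a methyl group and sits in a double bond to C3. C1 carries a phenyl ring that bears a hydroxyl group at the position para to the chain, and it sits in a double bond to C8. C2 and C5 are the two methylene carbons in the middle of the chain, joined to each other, with C2 bonded to C3 and C5 bonded to C8. So C4, C3, C2, C5, C8 and C1 make an open run of six carbons, and the two substituted carbons stand at its ends. The reaction as drawn: `C/[CH:4]=[CH:3]/[CH2:2][CH2:5]/[CH:8]=[CH:1]/c1ccc(O)cc1>>C[C@@H:4]([CH:3]=[CH2:2])[C@H:1](c1ccc(O)cc1)[CH:8]=[CH2:5]`.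

Comparing the two sides, C4-C1 is the new bond and C2-C5 breaks. C3-C2 rises to a double bond, and C5-C8 rises to a double bond. C4-C3 drops to a single bond, and C8-C1 drops to a single bond. On the right, C4 bears the methyl group, C1 bears the ring, and each of the two bears a vinyl group. The step drawn here, read from left to right, is a Cope rearrangement. In the calculation the reacting atoms form a ring of six atoms at the transition state, in a boat shape.

What I want from the path is its height and the order of the bond changes. Conventions for these notes: unless the sentence names something else, read every energy as electronic energy at B3LYP-D3(BJ)/def2-SVP in the gas phase and every barrier as measured from the minimum at the reactant end of the path. Also, bond orders are Wiberg bond orders in the IAO basis.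

C4-C1 and C2-C5 are the two bonds to follow along the path. The point at 50% of the stretch of the path in which the bonds change has an electronic energy at B3LYP-D3(BJ)/def2-SVP in the gas phase of 39.7 kcal/mol above the minimum at the reactant end of the path, with 2.36 Å for C4-C1 (bond order 0.32), 2.41 Å for C2-C5 (0.28). Where does the transition state lie? The transition state is reached at 52% of the stretch of the path in which the bonds change. And is it early or late? Judged by how far the bond changes have come at the transition state, 54% on average (under 40% early, over 60% late), the transition state is central; the per cent of the stretch says where it lies on the way, which is another measure. How high is that saddle point? The calculation finds a barrier that comes to 39.6 kcal/mol in electronic energy above the minimum at the reactant end of the path at B3LYP-D3(BJ)/def2-SVP in the gas phase. Beside it stands a barrier that comes to 47.7 kcal/mol in electronic energy above the minimum at the reactant end of the path at ωB97M-V/def2-TZVP//B3LYP-D3(BJ)/def2-SVP in the gas phase.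

Which of the two bonds has come further at that saddle point? At the transition state, C2-C5 is further along than C4-C1. Do the bonds change together or one after the other? Along the path C4-C1 lags behind C2-C5. In numbers, C2-C5 is half changed at 36% of the stretch of the path in which the bonds change, and C4-C1 is half changed at 62% of that stretch. The path runs in one stage.

Same two bonds, C4-C1 and C2-C5, once more. The point at 96% of the stretch of the path in which the bonds change has an electronic energy at B3LYP-D3(BJ)/def2-SVP in the gas phase of 25.4 kcal/mol above the minimum at the reactant end of the path, with 1.76 Å for C4-C1 (bond order 0.83), 2.83 Å for C2-C5 (0.02). The point at 96% of that stretch is not the path's end: its energy stands 17.3 kcal/mol above the minimum at the product end of the path. The step as a whole carries an 8.1 kcal/mol reaction energy in electronic energy between the minima at the two ends of the path at B3LYP-D3(BJ)/def2-SVP in the gas phase.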